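How do the two ends of `CC#CBr` line up with the two ends of `CCC#[N+][N-]C`, and what barrier does each arrangement have?

Start with the drawing. In `CC[C:7]#[N+:9][N-:2]C` the three reacting atoms run C7, N9, N2. C7 carries the ethyl group, N2 carries a methyl group and the formal negative charge, and N9, in the middle, carries the formal positive charge and no substituent. In `C[C:3]#[C:5]Br` the triple bond joins C3 and C5. C3 carries a methyl group and C5 carries the bromine. So each molecule has two different ends, and there are two ways to join them.

In each of the two ways, two new bonds form. On the bromo-bearing carbon at carbon path, C7-C5 forms and N2-C3 forms, as `CC[C:7]#[N+:9][N-:2]C.C[C:3]#[C:5]Br>>CC[c:7]1[n:9][n:2](C)[c:3](C)[c:5]1Br` draws it, and the product is `CC[c:7]1[n:9][n:2](C)[c:3](C)[c:5]1Br`. There the bromine stands on the ring carbon next to C7, and the methyl group from C3 stands next to N2. On the bromo-bearing carbon at nitrogen path, C7-C3 forms and N2-C5 forms, as `CC[C:7]#[N+:9][N-:2]C.C[C:3]#[C:5]Br>>CC[c:7]1[n:9][n:2](C)[c:5](Br)[c:3]1C` draws it, and the product is `CC[c:7]1[n:9][n:2](C)[c:5](Br)[c:3]1C`. There the bromine stands on the ring carbon next to N2, and the methyl group from C3 stands next to C7. Both products are drawn with a ring of five atoms.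

What could one expect from these drawings alone? The forecaster reasoned that C7 would be the nucleophilic end of the dipole. It reasoned that N2 would be the softer, less reactive end. The forecaster thought that bromine would donate lone-pair density into the triple bond and push acceptor orbital density from C5 toward C3, but that direction is probably mistaken, since such donation tends to shift the acceptor orbital toward C5. A methyl group on C3 should be the weaker influence. From these premises, the forecaster judged that the best electronic match would put C7 onto C3 and N2 onto C5. The forecaster argued that the ethyl group on C7 would be larger than the methyl group on N2. The forecaster reasoned that joining C7 to C5 would bring the ethyl-bearing carbon into contact with bromine, while the other pairing would set bromine beside the small methyl group on N2. The forecaster expected that the bromo-bearing carbon at nitrogen path would have the lower barrier, and it guessed the size of the gap as well.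

Unless something else is named, an energy here is an electronic energy at ωB97M-V/def2-TZVP on geometries from B3LYP-D3(BJ)/def2-SVP in the gas phase, and a barrier is counted from the separated molecules. The blind forecast that the bromo-bearing carbon at nitrogen path would have the lower barrier does not hold: the barrier in electronic energy above the separated molecules at ωB97M-V/def2-TZVP//B3LYP-D3(BJ)/def2-SVP in the gas phase on the bromo-bearing carbon at carbon path, 7.2 kcal/mol, is lower than that on the bromo-bearing carbon at nitrogen path, 8.8 kcal/mol. As to the size of the gap, the blind forecast of 2.0 kcal/mol for the gap by which the bromo-bearing carbon at nitrogen path would lie below the other, both barriers taken in electronic energy above the separated molecules at ωB97M-V/def2-TZVP//B3LYP-D3(BJ)/def2-SVP in the gas phase, came out 3.6 kcal/mol too large.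

In the calculation, the barrier in electronic energy above the separated molecules at ωB97M-V/def2-TZVP//B3LYP-D3(BJ)/def2-SVP in the gas phase of the bromo-bearing carbon at nitrogen path lies 1.6 kcal/mol above that of the bromo-bearing carbon at carbon path. The bromo-bearing carbon at carbon path is favoured over the bromo-bearing carbon at nitrogen path, of the paths computed.

Now to the transition states themselves. By bond order is meant the Wiberg bond order in the IAO basis, by charge the IAO charge, at B3LYP-D3(BJ)/def2-SVP. How far have the two forming bonds come at each one? The mean share of their change in bond order that the two forming bonds have made at the transition state of the bromo-bearing carbon at carbon path, 14%, and that at the transition state of the bromo-bearing carbon at nitrogen path, 14%, are about the same. The transition state is early in both paths.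

Taking the new bonds pair by pair, C7-C5 and N2-C3 are about equally far along at the transition state of the bromo-bearing carbon at carbon path. At the transition state of the bromo-bearing carbon at nitrogen path, C7-C3 and N2-C5 are about equally far along. As a measure of the balance between the new bonds, the synchronicity at the transition state of the bromo-bearing carbon at nitrogen path, 0.99, is larger than that at the transition state of the bromo-bearing carbon at carbon path, 0.91.

Next come the charges on the reacting atoms. At the carbon end of the dipole, the charge on C7 at the transition state of the bromo-bearing carbon at carbon path, 0.04 e, is more positive than that at the transition state of the bromo-bearing carbon at nitrogen path, 0.01 e. At the nitrogen end, the charge on N2 at the transition state of the bromo-bearing carbon at nitrogen path, -0.21 e, is more positive than that at the transition state of the bromo-bearing carbon at carbon path, -0.24 e. The alkyne carbons carry a charge of -0.24 e on C5 at the transition state of the bromo-bearing carbon at carbon path and a charge of -0.03 e on C3. On the same two carbons, the other transition state has a charge of -0.21 e on C5 at the transition state of the bromo-bearing carbon at nitrogen path and a charge of -0.07 e on C3.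

For the two ring products, the reaction energy in electronic energy between the separate, relaxed molecules of the two sides at ωB97M-V/def2-TZVP//B3LYP-D3(BJ)/def2-SVP in the gas phase on the bromo-bearing carbon at carbon path, -118.3 kcal/mol, is lower than that on the bromo-bearing carbon at nitrogen path, -115.6 kcal/mol. Finally, for a second look at the barriers, the barrier in electronic energy above the separated molecules at B3LYP-D3(BJ)/def2-SVP in the gas phase on the bromo-bearing carbon at carbon path, 3.8 kcal/mol, is lower than that on the bromo-bearing carbon at nitrogen path, 5.7 kcal/mol.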